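The problem as it is set: `C=C1C(C)=[C:7](C)[O:8][NH:6]1>>C=C1C(C)=[C:7](C)[N@H+:6]1[O-:8]` is a single step in which one molecule rearranges into one molecule. How high is the barrier, and where does the saddle point stand between the two sides? Energies are given in electronic energy at B3LYP-D3/TZVP in the gas phase, unless something else is named, and a barrier is counted from the reactant as the data set optimised it on its own. The energies are the RGD1 data set's own, at B3LYP-D3/TZVP; the set assigned the saddle point to this reaction with a trained classifier and reports no path followed from it at a DFT level; bond orders and charges are ours, at B3LYP-D3(BJ)/def2-SVP on the data set's geometries.

What has to be known at the beginning is which bonds change. In the reactant `C=C1[NH:6][O:8][C:7](C)=C1C` a five-membered ring holds N6, O8 and C7 in a row. C7 bears a methyl group and is drawn with a double bond to the neighbouring ring carbon. In the product `C=C1C(C)=[C:7](C)[N@H+:6]1[O-:8]` the ring has four members, and O8 stands outside it as an oxide on a positively charged N6. So N6-C7 forms and C7-O8 breaks. The nitrogen-oxygen bond is drawn single on both sides. The three reacting atoms make a ring of three at the saddle point.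

What kind of height would one guess from the drawings alone? The forecaster reasoned that a vinylic carbon should migrate reluctantly, because the bridging arrangement would distort the alkene. It thought that the four-membered ring of the product would be costly, and that the transition state would already pay for much of it. It argued that separated charges would find no solvent to stabilise them, while the methyl groups were expected to give only some help.

The climb comes out as a barrier of 88.1 kcal/mol in electronic energy at B3LYP-D3/TZVP in the gas phase (above the reactant as the data set optimised it on its own). On the height of the barrier, the blind forecast of 45.0 kcal/mol for the barrier in electronic energy at B3LYP-D3/TZVP in the gas phase (above the reactant as the data set optimised it on its own) came out 43.1 kcal/mol too low.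

What does the product side cost? The calculation gives a reaction energy of 45.7 kcal/mol in electronic energy at B3LYP-D3/TZVP in the gas phase (between the molecules of the two sides, each as the data set optimised it on its own). For the way back it gives a reverse barrier of 42.3 kcal/mol in electronic energy at B3LYP-D3/TZVP in the gas phase (above the product as the data set optimised it on its own).

How are the two bonds stretched at the saddle point? The forecaster pictured C7 bridging the nitrogen-oxygen bond, and it expected partial bonds to both atoms at once. It expected the breaking bond to be stretched well beyond a normal single bond but not severed, and it expected the forming bond to be somewhat longer still.

The calculation gives lengths of 1.62 Å for N6-C7 and 1.57 Å for C7-O8 at the transition state. For the forming bond, the forecast of 2.00 Å for N6-C7 came out 0.38 Å too long. For the breaking bond, the forecast of 1.90 Å for C7-O8 came out 0.33 Å too long.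

A second kind of number is needed for how far a bond has changed; the charges are IAO charges and the bond orders are of Wiberg's kind, in the IAO basis, at B3LYP-D3(BJ)/def2-SVP on the data set's geometries. The saddle point shows an N6-C7 bond order of 0.62 at the transition state and a C7-O8 bond order of 0.66. On how far each has come: N6-C7 stands at 69% of its change in bond order, and C7-O8 stands at 41% of its change in bond order. At the transition state, C7-O8 is less advanced than N6-C7.

Where do the charges sit on the ring of three? The calculation finds N6 with a charge of -0.06 e at the transition state, C7 with a charge of 0.31 e and O8 with a charge of -0.40 e.

What remains is the position of the saddle point. As a whole, on average the two forming and breaking bonds stand at 55% of their change in bond order, and the saddle point is central.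

The answer: a barrier of 88.1 kcal/mol in electronic energy at B3LYP-D3/TZVP in the gas phase (above the reactant as the data set optimised it on its own); a central transition state.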